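`C[C:4]#[C:1]C.Clc1cccc([S:3][OH:7])c1`

A methyl group sits on each carbon of the alkyne triple bond, C1 and C4, and a meta-chlorophenyl ring sits on the sulfur atom S3 of the second reactant, where S3 also carries the hydroxyl oxygen O7 with its hydrogen H7: `C[C:4]#[C:1]C.Clc1cccc([S:3][OH:7])c1>>C/[CH:4]=[C:1](\C)[S@@:3](c1cccc(Cl)c1)=[O:7]`. The step drawn here, read from left to right, is a syn addition of a sulfenic acid to an alkyne over five centres, giving the vinyl sulfoxide.

The left side holds two separate molecules: the four-carbon alkyne and the sulfenic acid, in which S3 stands between the ring and O7 with a single bond to each. The right side holds one molecule, which contains every atom of both reactants. Two bonds are new: C1-S3 joins one alkyne carbon to the sulfur, and C4-H7 joins the other alkyne carbon to the hydrogen. The O7-H7 bond is gone, as H7 passes from O7 to C4. The C4-C1 bond, drawn triple in the alkyne, is drawn double in the product, and the sulfur-oxygen bond, drawn single in the acid, is drawn double in the sulfoxide. In the product C1 bears a methyl group and S3, while C4 bears a methyl group and the former H7, and the two methyl groups stand cis across the double bond. S3 is drawn there as a stereocentre of defined configuration, bonded to C1, a ring carbon and O7.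

The comparison is of electronic energies in the gas phase; the geometries come from B3LYP-D3(BJ)/def2-SVP and stay the same at both levels; reaction energies are differences between the separate, relaxed molecules of the two sides. At B3LYP-D3(BJ)/def2-SVP this step's reaction energy is -21.7 kcal/mol; at ωB97M-V/def2-TZVP it is -27.1 kcal/mol: the reaction energy shifts by -5.4 kcal/mol. Within the class, over 289 counted steps, the shift has its median at -4.4 kcal/mol; -5.1 kcal/mol to -2.8 kcal/mol holds eight of ten; this step, one of those counted, lies under that span. Given a further step of the class, take 4.4 kcal/mol off its reaction energy at B3LYP-D3(BJ)/def2-SVP to estimate the one at ωB97M-V/def2-TZVP, give or take 1.6 kcal/mol, as far as that span reaches from the median; it is the shift's spread that the margin measures: how near either level comes to the true value is another matter. This step by the rule: -21.7 kcal/mol less 4.4 kcal/mol comes to -26.1 kcal/mol; at ωB97M-V/def2-TZVP the calculation gives -27.1 kcal/mol; the difference, 1.0 kcal/mol, is inside the margin; a step beyond the span's end nearer the median can still lie inside the margin, which is the span's longer side.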